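Start with the groups on the reacting atoms, as drawn: `C[S@@:2](=[O:7])[C:8](C)(C)[CH2:9]C(F)(F)F>>C[S:2][OH:7].C[C:8](C)=[CH:9]C(F)(F)F`. The step drawn here, read from left to right, is a sulfoxide syn elimination. In the starting material `C[S@@:2](=[O:7])[C:8](C)(C)[CH2:9]C(F)(F)F`, S2 is a stereocentre that bears a methyl group, a double bond to O7 and a single bond to C8. C8 is a quaternary carbon: it carries two methyl groups, S2 and C9. C9 is a methylene carbon with two hydrogens, one of them the named H9, and it also carries a trifluoromethyl group. In this step, O7 takes H9 from C9, so H9-O7 forms and H9-C9 breaks. C8-S2 breaks too, which splits the molecule into two products. One is the sulfenic acid `C[S:2][OH:7]`, in which S2 bears the methyl group and a single bond to O7, and O7 now bears the former H9. The other is the alkene `C[C:8](C)=[CH:9]C(F)(F)F`: C9-C8 rises to a double bond, and C9 now bears one hydrogen. Gas phase, electronic energies, barriers from the reactant at its lowest located minimum; the geometries come from B3LYP-D3(BJ)/def2-SVP. Between B3LYP-D3(BJ)/def2-SVP and B3LYP-D3(BJ)/def2-TZVP this step's barrier moves by +6.7 kcal/mol: from 19.1 kcal/mol to 25.8 kcal/mol. Computed alike, 121 steps of its class show a median move of +6.1 kcal/mol; between +5.0 kcal/mol and +7.2 kcal/mol fall eight of ten moves: this step lies inside that span. For a next step of this class computed alike, add the class's median to its barrier at B3LYP-D3(BJ)/def2-SVP and allow 1.1 kcal/mol either way for the barrier at B3LYP-D3(BJ)/def2-TZVP: in eight of ten cases or more a counted step stayed within the allowance. If nothing is added, this step's barrier at B3LYP-D3(BJ)/def2-SVP is 6.7 kcal/mol off the one at B3LYP-D3(BJ)/def2-TZVP; counting the median in, the sum is 25.2 kcal/mol, the distance 0.6 kcal/mol: within the allowance. This step is not among the 121 steps counted.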